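Which bonds change in `C=[CH:3][O:6][CH2:4][O:1]NN>>[O:6]=[CH2:4].C=[CH:3][O:1]NN`, and how high is the barrier of this step? The bonds change in a ring of four atoms at the saddle point: C3, O6, C4 and O1. A class here gathers steps in which the same bonds change; in this step a carbon-oxygen bond forms, two carbon-oxygen bonds break and a carbon-oxygen single bond becomes a double bond; its fellow members are steps that start from one molecule, from two public data sets, recomputed here. The class takes in which changing bonds share an atom and leaves out all else in a structure; in size the members go up to 10 non-hydrogen atoms. The reactant is an open chain of seven non-hydrogen atoms, all formally neutral. C3 carries one hydrogen and a double bond to an unlabelled methylene end, and its single bond runs to O6. O6 links C3 to C4, a methylene carbon with two hydrogens, whose other single bond runs to O1. O1 in turn bears a chain of two nitrogens, the inner one with one hydrogen and the terminal one with two. Four bonds take part: C3-O6 breaks, C4-O1 breaks, C3-O1 forms and C4-O6 rises to a double bond. The step splits the chain into two molecules: formaldehyde, `[CH2:4]=[O:6]`, made of C4 and O6, and `C=[CH:3][O:1]NN`, in which C3 now bears O1 in place of O6. Both barriers count from the minimum at the reactant end of the path, at B3LYP-D3(BJ)/def2-SVP in the gas phase, with geometries and harmonic frequencies of that level; in this class one molecule passes through the saddle point. To the electronic barrier is added the change in zero-point energy, the energy that a molecule's vibrations keep even at absolute zero. In electronic energy the barrier is 70.3 kcal/mol, with zero-point energy 66.9 kcal/mol: this step's correction comes to -3.4 kcal/mol. 110 steps of the class are counted: their median correction is -2.7 kcal/mol, and four of five run from -3.4 kcal/mol to -1.6 kcal/mol; this step's correction lies at the lower end of that range. For a further step of the class: its electronic barrier less 2.7 kcal/mol, margin 1.1 kcal/mol: enough in at least four of five counted steps. Here: 67.6 kcal/mol with the median correction, 66.9 kcal/mol by the calculation: 0.7 kcal/mol apart, inside the margin.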